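Which groups flank the reacting atoms in `N(C(=O)N(c1ncc(C(Nc2cc(ccc2)Cl)=O)c([c:9]1)-c1ccccc1)C[CH:8]=[CH2:1])CC>>c1(-c2ccccc2)c(C(=O)Nc2cccc(Cl)c2)cnc2N(C(NCC)=O)C[CH:8][CH2:1][c:9]12`? C9 is the radical carbon of a pyridine ring. One neighbouring ring carbon bears a phenyl group. The other bears a urea nitrogen, and that nitrogen carries the allyl group whose alkene carbons are C8 and C1, with C1 at the terminus.

Which bonds change? C1-C9 forms, and C1-C8 falls to a single bond. In the product, C8 bears the unpaired electron. In kind, the step is an attack of an aryl radical on an allyl group that closes a six-membered ring.

What would one expect from these structures? The forecaster reasoned that an aryl radical would be very reactive. It argued that swapping a weak alkene pi bond for a strong bond to an aromatic carbon would release much energy, so the transition state should be early, with C1-C9 long. The forecaster judged attack at the terminal alkene carbon to be intrinsically easy. It expected a cost from bending the tether and from bringing the allyl group round to the C9 side. It also expected freezing the allyl rotors to add an entropic cost to the free energy.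

How far apart are the two carbons at the transition state? The calculation finds C1-C9 of length 2.28 Å in the transition structure, alongside C1-C8 measuring 1.35 Å at the saddle. The guess of 2.30 Å for C1-C9 lay 0.02 Å too long. For comparison, the alkene bond shows C1-C8 of length 1.32 Å at the reactant end. The new bond and the former alkene bond come out with C1-C9 measuring 1.51 Å at the end of the path and C1-C8 measuring 1.48 Å at the end of the path.

How high is the climb? For the energies, numbers mean gas-phase free energy (low modes after Grimme, at 298 K and 1 atm), counted from the starting minimum. OrbMol v2 (a neural network potential) supplied both energies and geometries. The computed step has a 7.7 kcal/mol barrier. The blind guess of 9.0 kcal/mol for the barrier lay 1.3 kcal/mol too high. A single initial conformer stands behind the barrier.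

Where does the step end? The ring closure comes with a -34.5 kcal/mol reaction energy from the first minimum to the last. The potential approximates ωB97M-V/def2-TZVPD.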